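`N/[CH:3]=[C:8](\O)[CH:5]=[O:9]`

What does it take to form C3-H5 and break C5-H5 in the step `N/[CH:3]=[C:8](\O)[CH:5]=[O:9]>>N[CH2:3][C:8](O)=[C:5]=[O:9]`, and how high is the barrier of that step? This step is classed by the bonds that change in it: a carbon-hydrogen bond forms, a carbon-hydrogen bond breaks, a carbon-carbon single bond becomes a double bond and a carbon-carbon double bond becomes a single bond; the other members are steps that start from one molecule, taken from a public data set and computed anew, that share this pattern. For the class it counts which bonds change and which of them share an atom, nothing else in the molecule; no member has more than 8 non-hydrogen atoms. The reactant is one neutral open-chain molecule built on three carbon atoms, C3, C8 and C5. C3 carries the amino group and one hydrogen, and a double bond joins it to C8. C8 carries the hydroxyl group, which places the two heteroatom groups at the two ends of that double bond, and a single bond joins C8 to C5. C5 is an aldehyde carbon: it bears H5 and is double-bonded to O9. The hydrogen H5 has to pass between C5 and C3, two atoms that are not bonded to each other and share the neighbour C8. C5-H5 breaks and C3-H5 forms. In the same step C8-C3 drops to a single bond and C8-C5 rises to a double bond. The product is an isomer of the reactant, a ketene: C5 is free of hydrogen and double-bonded to both C8 and O9, and C3 is a methylene carbon bearing the amino group. Geometries from B3LYP-D3(BJ)/def2-SVP; on them electronic energies in the gas phase, barriers from the minimum at the reactant end of the path. From B3LYP-D3(BJ)/def2-SVP to ωB97M-V/def2-TZVP this step's barrier goes from 67.7 kcal/mol to 70.3 kcal/mol: by +2.6 kcal/mol. The class's own record, 194 steps computed alike: a median move of +2.6 kcal/mol, eight of ten from +1.6 kcal/mol to +4.5 kcal/mol: this step lies inside that span. For a next step of this class computed alike, add the class's median to its barrier at B3LYP-D3(BJ)/def2-SVP and allow 1.9 kcal/mol either way for the barrier at ωB97M-V/def2-TZVP: it held in eight of ten or more of these steps. With nothing added this step's barriers at B3LYP-D3(BJ)/def2-SVP and at ωB97M-V/def2-TZVP lie 2.6 kcal/mol apart; once the median is added the distance is 0.0 kcal/mol (the sum: 70.3 kcal/mol): within the allowance. The 194 steps counted include this step.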